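How far along its path does the saddle point lie in `O=[C:6]([CH:5]=[N+:7]=[N-:2])[CH2:8]c1ccccn1>>[N:2]#[N:7].O=[C:6]=[CH:5][CH2:8]c1ccccn1`, and where does that stand among other steps of its class?

Let us take it from the bonds. C8-C5 forms. C8-C6 breaks, and C5-N7 breaks as well. That makes one new bond and two lost ones, and these three are the bonds to follow. Two further bonds change order: C6-C5 rises to a double bond, and N7-N2 rises to a triple bond.

As drawn, from left to right, this step is a Wolff rearrangement.

Now read the molecules one at a time, as you would at the board. On the left stands a single molecule, `[N-:2]=[N+:7]=[CH:5][C:6](=O)[CH2:8]c1ccccn1`, a diazo ketone. Its carbonyl carbon, C6, carries the oxygen and has two carbon neighbours, C5 and C8. C5 is the diazo carbon: it bears one hydrogen and is double-bonded to N7. N7 carries the formal positive charge and is double-bonded to the terminal atom N2, which carries the formal negative charge. C8 is a methylene carbon, with two hydrogens, and it links C6 to a pyridine ring. That ring has six atoms, five carbons and one nitrogen, and C8 sits on the ring carbon next to the ring nitrogen.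

On the right stand two molecules. One is dinitrogen, `[N:2]#[N:7]`, made of N7 and N2. The other is a ketene, `O=[C:6]=[CH:5][CH2:8]c1ccccn1`, and it carries no formal charges. Its chain runs from the oxygen through C6 to C5 and on to C8.

So the methylene carbon C8, with its pyridine ring, has changed its neighbour: it was bonded to C6 on the left and is bonded to C5 on the right. C5 keeps its hydrogen, and C6 keeps its oxygen. The pyridine ring is drawn the same on both sides of the arrow, and none of its bonds changes. The reacting atoms are therefore C5, C6, C8 and the two nitrogens of the diazo group. The path was followed from the saddle point down to both ends, and we can now ask how far the three bonds have come at the saddle point.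

A bond's progress is the share made of its change in Wiberg bond order from end to end of the path; the energies, electronic, in the gas phase, at B3LYP-D3(BJ)/def2-SVP, count from the minimum at the reactant end of the path. The barrier comes to 44.1 kcal/mol, the reaction energy to -21.2 kcal/mol. The saddle point in numbers: C8-C5 2.23 Å (bond order 0.17), C8-C6 1.61 Å (bond order 0.77) and C5-N7 2.14 Å (bond order 0.25). There the three forming and breaking bonds have come 39% of their way on the mean; in its class, 90 steps computed alike, the median is 40% and eight of ten lie between 39% and 41%: this step lies at the lower edge of that span. Up to a reaction energy of -23.2 kcal/mol, their median, these steps make up the more downhill half, with saddle points at a median of 40%; the other half at 40%: in this class the two halves do not part clearly; this step is of the less downhill half. Its class beside two others computed alike, in the order of their median reaction energies; each gives that median and the median of how far the bonds have come at the saddle points: an epoxidation of an alkene by a peracid (the Prilezhaev reaction), 120 steps: -52.6 kcal/mol, 28%; this step's class, 90 steps: -23.2 kcal/mol, 40%; a 1,3-dipolar cycloaddition of nitrous oxide to an alkene, 71 steps: +0.9 kcal/mol, 42%. On the same geometries the more reliable ωB97M-V/def2-TZVP gives this step a barrier of 33.6 kcal/mol and a reaction energy of -32.6 kcal/mol. At ωB97M-V/def2-TZVP the median reaction energy for this step's class would be about -33 kcal/mol in place of -23.2 kcal/mol. At ωB97M-V/def2-TZVP the median reaction energy for the 1,3-dipolar cycloaddition of nitrous oxide to an alkene would be about -5 kcal/mol in place of +0.9 kcal/mol, so over half of the steps counted for it are downhill, not uphill.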